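`O=[C:2]=[CH:3]Br.CC(C)(C)OC[CH:8]=[O:1]>>CC(C)(C)OC[C@@H:8]1[C@H:3](Br)[C:2](=O)[O:1]1`

`O=[C:2]=[CH:3]F.CC(C)(C)OC[CH:8]=[O:1]>>CC(C)(C)OC[C@H:8]1[C@@H:3](F)[C:2](=O)[O:1]1`

The two reactions shown share their class: either one, taken from left to right as drawn, is a [2+2] cycloaddition of a ketene with a carbonyl compound to a beta-lactone.

The aldehyde on the left is the same in the bromo member and the fluoro member: a tert-butoxy group on a methylene carbon, and that methylene carbon joined to the aldehyde carbon C8, which carries O1 as its carbonyl oxygen. Its partner on the left is a ketene. C2 is the middle carbon, double-bonded to its own oxygen and to C3, and C3 carries one hydrogen and the halogen. The right-hand side is a single molecule with a four-membered ring. That ring runs C8, C3, C2, O1 and back to C8. Two new bonds stand there that the left-hand side lacks: C3-C8 and C2-O1. Two double bonds of the left-hand side are gone: C3-C2 drops to a single bond, and C8-O1 drops to a single bond. Change one atom and you have the other member: the bromo member has bromine where the fluoro member has fluorine. On the left, that halogen sits on C3, the outer carbon of the ketene. On the right, it sits on C3 again, now a ring carbon bonded to C2 and to C8.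

At neither level is a structure relaxed again: reactants and products stand as optimised at B3LYP-D3(BJ)/def2-SVP; only the level changes; the reaction energies stay electronic and in the gas phase; lower means more negative or less positive, and a lower member is named only where the two differ by more than 1.0 kcal/mol; for both members the reaction energy is taken between the separate, relaxed molecules of the two sides, right-hand side less left-hand side.

At B3LYP/def2-SVP the bromo member shows a reaction energy of -32.2 kcal/mol, the fluoro member one of -42.8 kcal/mol; the difference comes to 10.6 kcal/mol, and the lower value belongs to the fluoro member.

At B3LYP-D3(BJ)/def2-SVP, -37.9 kcal/mol is computed as the reaction energy of the bromo member, -46.6 kcal/mol as that of the fluoro member; the fluoro member's reaction energy is the lower of the two, by 8.7 kcal/mol.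

Subtracting the bromo member's reaction energy from the fluoro member's gives the energy of a formal exchange: the fluoro member's reaction forwards, the bromo member's backwards.

The shifts from B3LYP/def2-SVP to B3LYP-D3(BJ)/def2-SVP are -5.7 kcal/mol (the bromo member) and -3.8 kcal/mol (the fluoro member); the difference between the two changes by 1.9 kcal/mol, from -10.6 kcal/mol to -8.7 kcal/mol.

The count for this class covers 461 pairs built from 357 reactions: signs aside, the median is 5.4 kcal/mol for a reaction energy's shift and 0.9 kcal/mol for a difference's change, and 1.5 kcal/mol bounds the change in eight pairs out of ten; of 396 pairs with a lower member at B3LYP/def2-SVP, that member is still the lower at B3LYP-D3(BJ)/def2-SVP in 379, the other one in none, and the call is too close in 17; this pair is one of the pairs counted for the class.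

Looking ahead to the next pair of this class, the difference at B3LYP-D3(BJ)/def2-SVP can be put equal to the one at B3LYP/def2-SVP, a rule that is off by 1.5 kcal/mol or less eight times out of ten; in 379 of the 396 ranked pairs the lower member stays the same; a difference changes by 0.9 kcal/mol in the median, a reaction energy on its own shifts by 5.4 kcal/mol: at least twice as much; whether either level is right in itself, these counts do not say.

For this pair the rule is off by 1.9 kcal/mol, a miss outside the 1.5 kcal/mol that covers eight pairs in ten; and the fluoro member keeps the lower reaction energy from B3LYP/def2-SVP to B3LYP-D3(BJ)/def2-SVP.

How often such an estimate holds was counted on some computed cases of the class; for further cases it may hold less often.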